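Question: how high is the barrier to the ring-forming addition of `O=C=CBr` to `COC(=O)OCC=O`, and how far does that number differ from level to level on one set of geometries?

Answer: in `O=[C:8]=[CH:4]Br`, C4 carries a bromine and a hydrogen and is doubly bonded to C8, and C8 also carries a doubly bonded oxygen. In `COC(=O)OC[CH:7]=[O:9]`, C7 is the aldehyde carbon: it carries a hydrogen, is doubly bonded to O9, and is joined to a methylene group, which leads through an oxygen to the methyl carbonate group. The new bonds are C4-C7 and C8-O9. C4-C8 drops to a single bond, and C7-O9 drops to a single bond. The drawn product `COC(=O)OC[C@H]1OC(=O)[C@@H]1Br` contains a four-membered ring that holds one oxygen and three carbons, with the bromine on one ring carbon and the carbonate side chain on another.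

The saddle point and the minima on both sides were optimised at B3LYP-D3(BJ)/def2-SVP in the gas phase; every other level is a single point on those geometries. Two questions are open. How high is the barrier at each level? How far does each level stand from the geometry's own?

What follows is electronic energy at B3LYP-D3(BJ)/def2-SVP in the gas phase wherever nothing else is named, with each barrier counted from the separated molecules. The calculation finds a 13.2 kcal/mol barrier in electronic energy above the separated molecules at B3LYP-D3(BJ)/def2-SVP in the gas phase. The single points start with a 19.8 kcal/mol barrier in electronic energy above the separated molecules at B3LYP/def2-SVP//B3LYP-D3(BJ)/def2-SVP in the gas phase. Another functional on the same basis set brings a 17.8 kcal/mol barrier in electronic energy above the separated molecules at ωB97X-D/def2-SVP//B3LYP-D3(BJ)/def2-SVP in the gas phase. A change of basis set then brings a 19.6 kcal/mol barrier in electronic energy above the separated molecules at ωB97X-D/def2-TZVP//B3LYP-D3(BJ)/def2-SVP in the gas phase. The remaining functional on that basis set brings a 17.7 kcal/mol barrier in electronic energy above the separated molecules at ωB97M-V/def2-TZVP//B3LYP-D3(BJ)/def2-SVP in the gas phase.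

Now the reaction energies. For the step from the two molecules to the ring, the optimisation level has a reaction energy in electronic energy between the separate, relaxed molecules of the two sides at B3LYP-D3(BJ)/def2-SVP in the gas phase that comes to -37.9 kcal/mol. The single points open with a reaction energy in electronic energy between the separate, relaxed molecules of the two sides at B3LYP/def2-SVP//B3LYP-D3(BJ)/def2-SVP in the gas phase that comes to -32.4 kcal/mol. Next comes a reaction energy in electronic energy between the separate, relaxed molecules of the two sides at ωB97X-D/def2-SVP//B3LYP-D3(BJ)/def2-SVP in the gas phase that comes to -42.4 kcal/mol. The change of basis set brings a reaction energy in electronic energy between the separate, relaxed molecules of the two sides at ωB97X-D/def2-TZVP//B3LYP-D3(BJ)/def2-SVP in the gas phase that comes to -37.1 kcal/mol. The remaining functional brings a reaction energy in electronic energy between the separate, relaxed molecules of the two sides at ωB97M-V/def2-TZVP//B3LYP-D3(BJ)/def2-SVP in the gas phase that comes to -37.9 kcal/mol.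

What, then, are the shifts in the barrier, taken in the same order? For the dispersion term, at B3LYP-D3(BJ)/def2-SVP, in electronic energy, the D3(BJ) dispersion term lowers the barrier, counted from the separated molecules, by 6.6 kcal/mol. For the second functional, going from B3LYP-D3(BJ)/def2-SVP to ωB97X-D/def2-SVP//B3LYP-D3(BJ)/def2-SVP, in electronic energy in the gas phase, raises the barrier, counted from the separated molecules, by 4.6 kcal/mol. With the change of basis set, going from B3LYP-D3(BJ)/def2-SVP to ωB97X-D/def2-TZVP//B3LYP-D3(BJ)/def2-SVP, in electronic energy in the gas phase, raises the barrier, counted from the separated molecules, by 6.4 kcal/mol. For the remaining functional, going from B3LYP-D3(BJ)/def2-SVP to ωB97M-V/def2-TZVP//B3LYP-D3(BJ)/def2-SVP, in electronic energy in the gas phase, raises the barrier, counted from the separated molecules, by 4.5 kcal/mol.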